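`c1ccc([N-:2][N+:3]#[CH:9])cc1.CCOC[C:4]#[CH:6]>>CCOC[c:4]1[n:2](-c2ccccc2)[n:3][cH:9][cH:6]1`

`c1ccc([N-:2][N+:3]#[CH:9])cc1.FC(F)(F)C[C:4]#[CH:6]>>FC(F)(F)C[c:4]1[n:2](-c2ccccc2)[n:3][cH:9][cH:6]1`

Read from left to right, both reactions drawn here are of one class: each is a 1,3-dipolar cycloaddition of a nitrile imine to an alkyne.

In both the ethoxy member and the trifluoromethyl member the nitrile imine is one molecule: a phenyl ring stands on N2, which bears a formal negative charge; N2 is bonded to N3, which bears a formal positive charge; and N3 is drawn with a triple bond to C9, which carries one hydrogen. The other partner in each reaction is a terminal alkyne, with C6 as its end carbon, carrying one hydrogen, and C4 as its inner carbon, carrying a methylene group. Two bonds form in each reaction: C9-C6 joins the carbon end of the nitrile imine to the end carbon of the alkyne, and N2-C4 joins the phenyl-bearing nitrogen to the inner carbon. No bond breaks as drawn. C9-N3 and C6-C4, each drawn triple in its reactant, stand as ring bonds in the product.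

The one group that differs sits on the methylene carbon: an ethoxy group, bonded through its oxygen, in the ethoxy member and a trifluoromethyl group in the trifluoromethyl member. That methylene carbon is bonded to C4, an atom of the new N2-C4 bond; the changed group stands one atom beyond it, on no reacting atom.

The product of each reaction is a pyrazole, a five-membered ring with two adjacent nitrogen atoms. Its ring runs through C4, N2, N3, C9 and C6. N2 carries the phenyl group, and C4 carries an ethoxymethyl group in the ethoxy member and a trifluoroethyl group in the trifluoromethyl member.

All barriers here are electronic energies in the gas phase; no structure is optimised anew for either level: the geometries are those of B3LYP-D3(BJ)/def2-SVP; at 1.0 kcal/mol or less a gap counts as too close to call; both members' barriers are counted from the separated molecules.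

The ethoxy member comes to a barrier of 10.8 kcal/mol at B3LYP/def2-SVP, the trifluoromethyl member to one of 9.6 kcal/mol: the two lie 1.2 kcal/mol apart, and the trifluoromethyl member has the lower barrier.

At B3LYP-D3(BJ)/def2-SVP one finds a barrier of 3.8 kcal/mol for the ethoxy member and of 3.0 kcal/mol for the trifluoromethyl member; at 0.8 kcal/mol apart the two are too close to call.

From B3LYP/def2-SVP to B3LYP-D3(BJ)/def2-SVP the ethoxy member's barrier moves by -7.0 kcal/mol and the trifluoromethyl member's by -6.6 kcal/mol; taken as the trifluoromethyl member's barrier less the ethoxy member's, the gap is -1.2 kcal/mol at B3LYP/def2-SVP and -0.8 kcal/mol at B3LYP-D3(BJ)/def2-SVP, a move of 0.4 kcal/mol.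

Among 35 counted pairs that 56 reactions of the class form, 6.2 kcal/mol is the median size of a barrier's move and 0.8 kcal/mol that of a gap's; eight of ten gaps move by 1.0 kcal/mol or less; among the 21 pairs with a called gap at B3LYP/def2-SVP the order is the same at B3LYP-D3(BJ)/def2-SVP for 15, the other way round for none and too close to call for 6; this pair is one of those counted.

With a further pair of the class in view, the gap at B3LYP/def2-SVP carries over to B3LYP-D3(BJ)/def2-SVP as it is, within 1.0 kcal/mol in eight cases of ten; the barriers themselves move at least twice as far: 6.2 kcal/mol in the median against 0.8 kcal/mol; the 1.0 kcal/mol comes from the spread of the gaps' moves and says nothing of the error of either level.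

This pair's own move of the gap, 0.4 kcal/mol, lies within the 1.0 kcal/mol that covers eight cases of ten; the trifluoromethyl member has the lower barrier at B3LYP/def2-SVP; at B3LYP-D3(BJ)/def2-SVP the two are too close to call.

How often such an estimate holds was counted on some computed cases of the class; for further cases it may hold less often.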